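Question: for the rearrangement `C[NH:9][CH2:5][C@@H:1]1C[C@:3]1(N)O>>C[NH:9][C@@:3](N)(O)C[CH:1]=[CH2:5]`, what would a reader of the structures alone forecast for the barrier and the transition state, and what does the calculation give?

The forecaster could see the two drawn structures, the bonds that change, the level of theory and the medium; no number of the calculation was in view. The reactant `C[NH:9][CH2:5][C@@H:1]1C[C@:3]1(N)O` is a cyclopropane. C1 and C3 are ring atoms, C3 bears an amino group and a hydroxyl group, and C1 bears the methylene carbon C5, which is bonded to the methylamino nitrogen N9. In the product `[CH2:5]=[CH:1]C[C@:3](N)(O)[NH:9]C` the ring is gone. C3-C1 breaks, N9-C5 breaks, C3-N9 forms, and C1-C5 rises to a double bond. The four reacting atoms make up a ring of four at the saddle point.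

The forecaster reasoned that C3 would take on cationic character as the ring bond lengthens. It thought that the lone pairs of the two heteroatoms on C3 would stabilise this, and that opening the small ring should make the stretch cheaper. Against this, the forecaster argued that a neutral amine nitrogen should be a poor leaving group at C5. It reasoned that the four-membered arrangement would force the nitrogen to approach C3 at an awkward angle. The forecaster assumed that the new double bond would give back only a small part of the product's stabilisation at the saddle point. From these opposing factors it expected a barrier that the helpful groups could not make small. For the geometry, the forecaster pictured a central transition state. It expected the ring bond to be stretched beyond a single bond, and it expected the new bond to nitrogen to have about the same partial length.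

Now the calculation, geometry before energy. The saddle point shows lengths of 2.50 Å for C3-C1 and 1.54 Å for N9-C5 and 2.31 Å for C3-N9 at the transition state. On the two bonds to nitrogen: N9-C5 at the transition state, 1.54 Å, is shorter than C3-N9, 2.31 Å. For the electronic side of the same picture, the bond orders are of Wiberg's kind, in the IAO basis and the charges are IAO charges, at B3LYP-D3(BJ)/def2-SVP on the data set's geometries. The calculation gives C3-C1 with a bond order of 0.10 at the transition state, N9-C5 with a bond order of 0.87 and C3-N9 with a bond order of 0.25. The fourth bond appears as C1-C5 with a bond order of 1.14. Expressed as shares of the change between reactant and product: C3-C1 has made 89% of its change in bond order, and N9-C5 has made 15% of its change in bond order. For the forming bond, C3-N9 has made 25% of its change in bond order. On the ring bond and each of the bonds to nitrogen: C3-C1 is further along than N9-C5 at the transition state, and at the transition state, C3-N9 is less advanced than C3-C1. As an average, the three forming and breaking bonds have made 43% of their change in bond order on average at the transition state. The charges at the two ends of the ring bond come out as 0.43 e on C3 and -0.53 e on C1.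

The remaining question is how high the saddle point stands. A word on convention: unless something else is named, an energy here is an electronic energy at B3LYP-D3/TZVP in the gas phase, and a barrier is counted from the reactant as the data set optimised it on its own. Bond orders and charges are ours, at B3LYP-D3(BJ)/def2-SVP on the geometries of the RGD1 data set; the energies are that set's own, at B3LYP-D3/TZVP; the set assigned the saddle point to this reaction with a trained classifier, and it reports no path followed from it at a DFT level. The data set lists this step in the opposite direction: the side told here as the reactant is the one that it lists as the product, and the barrier told here is counted from the data set's own energies of the saddle point and of that side. The calculation gives a barrier in electronic energy at B3LYP-D3/TZVP in the gas phase (above the reactant as the data set optimised it on its own) that comes to 57.8 kcal/mol. Between the two sides it gives a reaction energy of -11.8 kcal/mol in electronic energy at B3LYP-D3/TZVP in the gas phase (between the molecules of the two sides, each as the data set optimised it on its own). For the way back it gives a 69.7 kcal/mol reverse barrier in electronic energy at B3LYP-D3/TZVP in the gas phase (above the product as the data set optimised it on its own).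

The verdicts, item by item. On the barrier: the blind forecast of 45.0 kcal/mol for the barrier in electronic energy at B3LYP-D3/TZVP in the gas phase (above the reactant as the data set optimised it on its own) lies 12.8 kcal/mol under the calculated value. On the position of the transition state: the blind forecast that the transition state would be central holds: the transition state is central. On the ring bond: the blind forecast of 2.10 Å for C3-C1 at the transition state is 0.40 Å shorter than the calculated value. On the new bond to nitrogen: the forecast of 2.10 Å for C3-N9 is 0.21 Å shorter than the calculated value.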